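Straight off the drawing, for the groups at the reacting atoms: `CC(C)[C:4]([C:8](C)=[O:7])=[C:1]=[O:9].C1C[C:5](=[O:3])C1>>CC(C)[C:4]1=[C:8](C)[O:7][C:5]2(CCC2)[O:3][C:1]1=[O:9]`. As drawn, from left to right, this step is a [4+2] cycloaddition of an alpha-oxoketene with a carbonyl compound to a 1,3-dioxin-4-one.

In the oxoketene, C4 carries an isopropyl group, the acetyl carbon C8 and the ketene carbon C1. C8 bears a methyl group and is double-bonded to O7, while C1 is double-bonded to both C4 and O9. The partner is cyclobutanone: its carbonyl carbon C5 stands in a four-membered ring between two ring methylene groups, and O3 is its carbonyl oxygen. Two bonds form, O7-C5 and C1-O3, and each joins the two molecules. O7-C8 drops to a single bond, C4-C1 drops to a single bond, and C5-O3 drops to a single bond. C8-C4 rises to a double bond. In the product, C5 is a spiro carbon, shared by the four-membered ring and the new six-membered ring, and it bears two ring oxygens, O3 and O7.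

The level is B3LYP-D3(BJ)/def2-SVP throughout, and the kind of energy is electronic; nothing was optimised in a solvent model: the gas-phase geometries are kept, and the energy in such a model is computed on them as they are; barriers are heights above the separated molecules. For this step a barrier of 2.9 kcal/mol in the gas phase stands beside one of 4.7 kcal/mol in a conductor-like polarizable continuum model of toluene: a change of +1.8 kcal/mol. Looking at all 86 counted steps of this class, the shifts centre on a median of +1.4 kcal/mol, with eight of ten inside +0.6 kcal/mol to +1.8 kcal/mol; this step belongs to those counted and lies at the upper edge of that span. As for a further step of this class, add 1.4 kcal/mol to its barrier in the gas phase to estimate the one in the conductor-like model of toluene; the margin on that is 0.8 kcal/mol, the span's greatest distance from the median; the margin tells how well the one medium's barrier can stand in for the other's, nothing on the continuum model's accuracy; the margin of this class is larger than half of its median shift (0.8 kcal/mol against 1.4 kcal/mol): in eight of ten counted steps the barrier shifts the same way, by +0.6 kcal/mol at one end and +1.8 kcal/mol at the other. On the present step 2.9 kcal/mol plus 1.4 kcal/mol comes out at 4.3 kcal/mol, beside 4.7 kcal/mol computed in the conductor-like model of toluene; the gap, 0.4 kcal/mol, lies inside the margin; the barrier in the gas phase, left as it is, lies 1.8 kcal/mol from the value computed in the conductor-like model of toluene.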